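`O=[c:2]1[o:8][n:1][c:7](-[c:3]2ccccc2-c2cccnc2)[o:6]1`

Look at the bonds you have to make and break, C3-N1, C3-C7, N1-O8 and C2-O6, in the reaction as drawn: `O=[c:2]1[o:8][n:1][c:7](-[c:3]2ccccc2-c2cccnc2)[o:6]1>>O=[C:2]=[O:8].c1cncc(-c2cccc[c:3]2[N:1]=[C:7]=[O:6])c1`. The step drawn here, read from left to right, is a loss of carbon dioxide from a dioxazolone to an isocyanate (the Lossen type).

What do you have on the left? The reactant is `O=[c:2]1[o:8][n:1][c:7](-[c:3]2ccccc2-c2cccnc2)[o:6]1`, and its heart is a five-membered ring of C2, O8, N1, C7 and O6, holding two carbons, two ring oxygens and one nitrogen. C2 stands between O8 and O6 and carries a third oxygen, unlabelled, as its carbonyl group. O8 is bonded to N1, and N1 to C7. C7 closes the ring through O6 and carries the aryl carbon C3 outside it. N1 bears no substituent at all in the reactant.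

And what sits on C3? It belongs to a benzene ring, and the ring carbon next to it bears a pyridine ring, attached at a carbon with one further carbon between that point and the pyridine nitrogen.

Now, what has to change? C3-C7 breaks and C3-N1 forms, so the aryl carbon changes partner, from C7 to N1. N1-O8 breaks and C2-O6 breaks, so the five-membered ring is cut in two places and falls into two molecules. C2 leaves with O8 and its carbonyl oxygen as `O=[C:2]=[O:8]`, in which O8-C2 rises to a double bond. The other product is `c1cncc(-c2cccc[c:3]2[N:1]=[C:7]=[O:6])c1`: N1 now bears C3 and C7, and C7-O6 rises to a double bond.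

Counted from the reactant at its lowest located minimum: electronic energies, gas phase, geometries from B3LYP-D3(BJ)/def2-SVP throughout. This step's barrier is 38.2 kcal/mol at B3LYP/def2-SVP and 37.8 kcal/mol at B3LYP-D3(BJ)/def2-SVP: it moves by -0.4 kcal/mol. In its class, 132 steps computed alike, the same change comes to -0.3 kcal/mol in the median and to between -0.5 kcal/mol and -0.1 kcal/mol in eight of ten: this step lies inside that span. What to allow for on a next step of this class computed alike: 0.2 kcal/mol around the barrier at B3LYP/def2-SVP with the class's median added, as in eight of ten or more of these steps. For this step too the sum came within the allowance: 37.9 kcal/mol, 0.1 kcal/mol from its barrier at B3LYP-D3(BJ)/def2-SVP.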